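`Cl[C:9]#[N+:1][O-:5].COC(=O)[C:7](OC(C)=O)=[CH2:3]`

The bonds of this step change in a ring of five atoms at the saddle point, C9, N1, O5, C3 and C7, and the reaction as drawn is `Cl[C:9]#[N+:1][O-:5].COC(=O)[C:7](OC(C)=O)=[CH2:3]>>COC(=O)[C@:7]1(OC(C)=O)[C:9](Cl)=[N:1][O:5][CH2:3]1`.

As drawn, from left to right, this step is a 1,3-dipolar cycloaddition of a nitrile oxide to an alkene.

What does each molecule bring to that ring? The molecule `[O-:5][N+:1]#[C:9]Cl` brings three of the five atoms, as an unbranched chain of C9, N1 and O5. C9 carries a chlorine atom and a triple bond to N1. N1 carries a formal positive charge. O5 is bound to N1 alone and carries a formal negative charge.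

Where do the other two atoms come from? They come from `[CH2:3]=[C:7](OC(C)=O)C(=O)OC`, in which a double bond joins C7 and C3. C3 is a methylene end with two hydrogens. C7 carries no hydrogen: it bears an acetoxy group, attached through an oxygen atom, and a methyl ester group, attached through its carbonyl carbon. Both substituents therefore stand on the same alkene carbon.

Which atoms are joined? Two bonds form, C9-C7 and O5-C3. The chlorine-bearing carbon is joined to the substituted alkene carbon, and the oxygen end is joined to the methylene end.

What becomes of the bonds already present? C7-C3 drops to a single bond. C9-N1, drawn triple in the reactant, is drawn double in the product. The formal charges on N1 and O5 are absent from the drawn product.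

What is new in the product? `COC(=O)[C@@:7]1(OC(C)=O)[CH2:3][O:5][N:1]=[C:9]1Cl` holds a five-membered ring with oxygen and nitrogen as neighbours. C9 now bears its chlorine atom beside the ring double bond. C7 has become a stereocentre, drawn with one configuration, and bears the acetoxy group and the ester group along with its two ring neighbours.

Counted from the separated molecules; in this class two molecules meet at the saddle point; all at B3LYP-D3(BJ)/def2-SVP, geometries and harmonic frequencies too, as ideal gases at 298.15 K and 1 atm each.

From electronic to Gibbs free energy a barrier adds three changes: zero-point energy, thermal enthalpy, and entropy times minus the temperature.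

In electronic energy 5.1 kcal/mol, in free energy 19.3 kcal/mol: this reaction's correction comes to +14.2 kcal/mol.

The entropy term alone comes to +14.5 kcal/mol: at the saddle point two molecules move as one unit, and free motion has turned into vibration.

Four in five of 1,460 counted reactions of the class show a correction from +11.6 kcal/mol to +14.5 kcal/mol, median +13.2 kcal/mol; here it lies inside that range.

Adding 13.2 kcal/mol to the electronic barrier of each of these reactions gave the one in free energy to within 1.6 kcal/mol in at least four cases in five: the margin to keep.

For this reaction the sum is 18.3 kcal/mol, the computed barrier 19.3 kcal/mol: a gap of 1.0 kcal/mol, inside the margin.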